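The first thought on seeing `C/[CH:3]=[O+:8]/[O-:7].CO/[CH:2]=[CH:1]/[N+](=O)[O-]>>CO[C@@H:2]1[O:7][O:8][C@H:3](C)[C@H:1]1[N+](=O)[O-]` would be of a three-atom chain closing onto a carbon-carbon double bond. The step drawn here, read from left to right, is a 1,3-dipolar cycloaddition of a carbonyl oxide to an alkene. Partner A is `C/[CH:3]=[O+:8]/[O-:7]`, which bears C3, O7 and O8, and partner B is `CO/[CH:2]=[CH:1]/[N+](=O)[O-]`, which bears C1 and C2.

What can be read off the drawing? In partner A, C3 carries a methyl group and a hydrogen and is double-bonded to O8, the middle atom of the chain, which bears a formal positive charge. O7 stands at the end of the chain with a formal negative charge. In partner B, C2 carries a methoxy group, C1 carries a nitro group, and a double bond joins the two carbons. C3-C1 forms and O7-C2 forms in the same step, while C3-O8 drops to a single bond and C1-C2 drops to a single bond. The product holds a five-membered ring of three carbons and two oxygens, and the two oxygens of that ring are bonded to each other. The methyl, methoxy and nitro groups all stay on their carbons. The transition state in question has the exo shape.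

How readily should the partners react? From the structures one would expect O7 to be electron-rich and C3 to be electron-poor. The forecaster reasoned that the methoxy and nitro groups would make C2 the more electrophilic alkene carbon and leave excess density on C1. It reasoned that O7 should reach toward C2 and that C3 should close onto C1 as charge relocated. The forecaster thought of carbonyl oxides as high-energy, reactive species. It concluded that this reactivity and the match in polarity should make the addition facile.

What should the transition state look like? The forecaster reasoned that a step this facile and this strongly exothermic should resemble the reactants at its saddle point. It expected an early transition state. The forecaster pictured both forming bonds as still long, and it expected O7-C2 to be the shorter of the two.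

Now to the calculation, starting with the separate partners. Partner A has the HOMO of partner A at -6.3 eV at B3LYP-D3(BJ)/def2-SVP and the LUMO of partner A at -2.1 eV at B3LYP-D3(BJ)/def2-SVP. Partner B has the HOMO of partner B at -7.4 eV at B3LYP-D3(BJ)/def2-SVP and the LUMO of partner B at -2.1 eV at B3LYP-D3(BJ)/def2-SVP. Across the two partners, the gap from the HOMO of partner A to the LUMO of partner B at B3LYP-D3(BJ)/def2-SVP, 4.1 eV, is smaller than the gap from the HOMO of partner B to the LUMO of partner A at B3LYP-D3(BJ)/def2-SVP, 5.3 eV.

What happens to the energy from one side of the arrow to the other? For all energies here, barriers are counted from the separated molecules; unless something else is named they are given in electronic energy, in the gas phase, at ωB97M-V/def2-TZVP//B3LYP-D3(BJ)/def2-SVP. The step as a whole comes out with a reaction energy in electronic energy between the separate, relaxed molecules of the two sides at ωB97M-V/def2-TZVP//B3LYP-D3(BJ)/def2-SVP in the gas phase that comes to -68.5 kcal/mol.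

Where does the saddle point stand on this scale? Seen from the bound pair, the calculation has a 2.1 kcal/mol barrier in electronic energy above the complex of the two partners at ωB97M-V/def2-TZVP//B3LYP-D3(BJ)/def2-SVP in the gas phase. Seen from the two partners apart, it has a -9.8 kcal/mol barrier in electronic energy above the separated molecules at ωB97M-V/def2-TZVP//B3LYP-D3(BJ)/def2-SVP in the gas phase. The blind forecast of 6.0 kcal/mol for the barrier in electronic energy above the separated molecules at ωB97M-V/def2-TZVP//B3LYP-D3(BJ)/def2-SVP in the gas phase lies 15.8 kcal/mol over the calculated value. The minus sign means that the saddle point lies below the separated molecules, which first bind to a complex 11.9 kcal/mol below them.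

What do the two forming bonds measure at the saddle point? The optimised structure has C3-C1 measuring 2.46 Å at the transition state. The forecast of 2.45 Å for C3-C1 is 0.01 Å shorter than the calculated value and counts as a hit. At the oxygen end of the new ring, the structure has O7-C2 measuring 2.30 Å. The forecast of 1.98 Å for O7-C2 is 0.32 Å shorter than the calculated value. The finished ring has C3-C1 measuring 1.54 Å at the product end of the path and O7-C2 measuring 1.42 Å.

One question remains, and it needs a definition: by bond order is meant the Wiberg bond order in the IAO basis, by charge the IAO charge, at B3LYP-D3(BJ)/def2-SVP. How far has each bond come at the saddle point? The computed structure has C3-C1 with a bond order of 0.18 at the transition state and O7-C2 with a bond order of 0.20. Within the partners, the same structure has C3-O8 with a bond order of 1.44 and C1-C2 with a bond order of 1.45. C3-C1 has covered 17% of the way to its product bond order, and O7-C2 has covered 17% of the way to its product bond order. O7-C2 and C3-C1 are about equally far along at the transition state. On average the two forming bonds stand at 17% of their change in bond order at the transition state. The blind forecast that the transition state would be early holds: the saddle point is early.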